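The bonds at stake in `C[C@H:5]1[CH:7]=[C:2](c2ccc(Cl)cc2)[CH2:3][S:6]1(=O)=O>>C/[CH:5]=[CH:7]\[C:2](c1ccc(Cl)cc1)=[CH2:3].O=[S:6]=O` are C5-S6 and C3-S6, which break, and three carbon-carbon bonds whose order changes. C5-C7 rises to a double bond and C2-C3 rises to a double bond, while C7-C2 drops to a single bond. The ring as drawn holds S6, C5, C7, C2 and C3, with a methyl group on C5 and a chlorophenyl group on C2. S6 leaves with both of its oxygen atoms as sulfur dioxide, and C5, C7, C2 and C3 remain as the chain of the diene. The step drawn here, read from left to right, is a cheletropic loss of sulfur dioxide from a 3-sulfolene to a diene.

The saddle point and the minima on both sides were optimised at B3LYP-D3(BJ)/def2-SVP for the gas phase. Every other level in this discussion is a single point on those structures, with no new optimisation. Three questions are open. How high does the barrier stand at the geometry's own level? What do the other levels give for this same saddle point? And how far does each of those numbers lie from the first? Which of the levels is right stays open, and the discussion keeps to this one case.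

Throughout, unless something else is named, an energy here is an electronic energy at B3LYP-D3(BJ)/def2-SVP in the gas phase, and a barrier is counted from the reactant at its lowest located minimum. For the saddle point as optimised, the calculation finds a 23.8 kcal/mol barrier in electronic energy above the reactant at its lowest located minimum at B3LYP-D3(BJ)/def2-SVP in the gas phase.

The first single point keeps the basis set of the geometry's level and leaves out the dispersion term. It yields a 24.5 kcal/mol barrier in electronic energy above the reactant at its lowest located minimum at B3LYP/def2-SVP//B3LYP-D3(BJ)/def2-SVP in the gas phase. Two further single points keep the dispersion term and change the basis set. One of them brings a 26.5 kcal/mol barrier in electronic energy above the reactant at its lowest located minimum at B3LYP-D3(BJ)/6-31G(d)//B3LYP-D3(BJ)/def2-SVP in the gas phase. The other brings a 29.0 kcal/mol barrier in electronic energy above the reactant at its lowest located minimum at B3LYP-D3(BJ)/def2-TZVP//B3LYP-D3(BJ)/def2-SVP in the gas phase. One level remains, and it differs in its functional as well as its basis set. It carries a 36.8 kcal/mol barrier in electronic energy above the reactant at its lowest located minimum at PBE0-D3(BJ)/def2-TZVP//B3LYP-D3(BJ)/def2-SVP in the gas phase.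

The two sides of the step can be set against each other in the same way. For the geometry's own level the calculation has a reaction energy in electronic energy between the separate, relaxed molecules of the two sides at B3LYP-D3(BJ)/def2-SVP in the gas phase that comes to 12.4 kcal/mol. Leaving out the dispersion term gives a reaction energy in electronic energy between the separate, relaxed molecules of the two sides at B3LYP/def2-SVP//B3LYP-D3(BJ)/def2-SVP in the gas phase that comes to 6.3 kcal/mol. The next entry is a reaction energy in electronic energy between the separate, relaxed molecules of the two sides at B3LYP-D3(BJ)/6-31G(d)//B3LYP-D3(BJ)/def2-SVP in the gas phase that comes to 15.4 kcal/mol. Then comes a reaction energy in electronic energy between the separate, relaxed molecules of the two sides at B3LYP-D3(BJ)/def2-TZVP//B3LYP-D3(BJ)/def2-SVP in the gas phase that comes to 16.5 kcal/mol. The last level closes the series with a reaction energy in electronic energy between the separate, relaxed molecules of the two sides at PBE0-D3(BJ)/def2-TZVP//B3LYP-D3(BJ)/def2-SVP in the gas phase that comes to 28.5 kcal/mol.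

What remains is the shift of each barrier against the geometry's own level, taken in that same order. To begin with, going from B3LYP-D3(BJ)/def2-SVP to B3LYP/def2-SVP//B3LYP-D3(BJ)/def2-SVP, in electronic energy in the gas phase, moves the barrier, counted from the reactant at its lowest located minimum, by 0.7 kcal/mol, which counts as about the same. For the next level, going from B3LYP-D3(BJ)/def2-SVP to B3LYP-D3(BJ)/6-31G(d)//B3LYP-D3(BJ)/def2-SVP, in electronic energy in the gas phase, raises the barrier, counted from the reactant at its lowest located minimum, by 2.7 kcal/mol. Then, going from B3LYP-D3(BJ)/def2-SVP to B3LYP-D3(BJ)/def2-TZVP//B3LYP-D3(BJ)/def2-SVP, in electronic energy in the gas phase, raises the barrier, counted from the reactant at its lowest located minimum, by 5.2 kcal/mol. Finally, going from B3LYP-D3(BJ)/def2-SVP to PBE0-D3(BJ)/def2-TZVP//B3LYP-D3(BJ)/def2-SVP, in electronic energy in the gas phase, raises the barrier, counted from the reactant at its lowest located minimum, by 13.1 kcal/mol.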